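Bonds to make and break in `C[C-:6]=[NH2+:1].C#C[CH:7](C)O>>C#C[C:7](C)(O)[CH:6](C)[NH2:1]`: C7-C6 and C6-H7 form, C7-H7 breaks. By its class are meant the steps of two public data sets, computed anew, that share its pattern of bonds formed, broken and changed in order between the same elements.

Notes to self on the partners. The small one, `C[C-:6]=[NH2+:1]`, has two carbons and one nitrogen as its heavy atoms. C6 carries a methyl group and N1, has no hydrogen at all, and is drawn with a formal minus charge. N1 carries two hydrogens and is drawn with a formal plus charge, and the link between the two atoms is drawn double. The molecule is neutral overall, with the two charges on neighbouring atoms. The other partner, `C#C[CH:7](C)O`, is a secondary alcohol with a terminal alkyne: C7 carries a hydroxyl group, a methyl group, the ethynyl group and H7, its one hydrogen. The hydroxyl group, the triple bond and both methyl groups are drawn the same on each side of the arrow.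

As drawn, C6 inserts into the C7-H7 bond: H7 and C7 both end up on C6, in one step with no intermediate drawn. At the saddle point, C6, C7 and H7 form a ring of three atoms, and C6-N1 lies outside that ring. C6-N1 drops to a single bond, and the formal charges are gone. In the product, `C#C[C:7](C)(O)[CH:6](C)[NH2:1]`, C7 now bears the hydroxyl group, the methyl group, the ethynyl group and C6, while C6 bears its methyl group, the former H7, C7 and an amino group at N1.

Barriers from the separated molecules, in electronic energy, in the gas phase, on geometries optimised at B3LYP-D3(BJ)/def2-SVP. The barrier of this step: 16.0 kcal/mol at M06-2X/def2-TZVP; 17.9 kcal/mol at ωB97M-V/def2-TZVP; the move, +1.9 kcal/mol. Eight of ten of the 48 steps of its class computed alike show a move between +0.1 kcal/mol and +1.9 kcal/mol, with a median of +1.0 kcal/mol: this step lies at the upper edge of that span. For a next step of this class computed alike: add the class's median to the barrier at M06-2X/def2-TZVP and allow for 0.9 kcal/mol: in eight of ten or more of these steps the sum lay that near the barrier at ωB97M-V/def2-TZVP. For this step the sum is 17.0 kcal/mol and the barrier at ωB97M-V/def2-TZVP 17.9 kcal/mol: 0.9 kcal/mol apart, within the allowance; without the median added the miss is 1.9 kcal/mol; this step is itself among the 48 steps counted.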